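In `CCC(=O)[C:9](COC/[CH:1]=[CH:5]/[CH:7]=[CH2:8])=[CH2:4]>>CCC(=O)[C@@:9]12COC[C@H:1]1[CH:5]=[CH:7][CH2:8][CH2:4]2`, as drawn, C9 bears a ketone group with an ethyl chain and is doubly bonded to the terminal carbon C4. A tether of a methylene, an oxygen and a methylene links C9 to C1, which is one end of the chain C1, C5, C7, C8 with its double bonds C5-C1 and C8-C7. As drawn, from left to right, this step is an intramolecular Diels-Alder reaction. The new bonds are C8-C4 and C1-C9. C7-C5 rises to a double bond, while C8-C7, C5-C1 and C4-C9 drop to single bonds. The product as drawn has a six-membered carbocycle fused to a five-membered ring that holds the oxygen. The saddle point discussed here is trans, and the carbonyl group on C9 is s-cis.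

The forecaster reasoned that the ketone group should ease the barrier by lowering the dienophile's empty orbital. It thought that help would be weakened because the diene was unpolarized and C9 would become fully substituted. The forecaster expected the short tether to force a stretched geometry, and it reasoned that the trans fusion would demand more stretch than the cis alternative. It expected the barrier to stand above that of a simple intermolecular enone cycloaddition. The forecaster reasoned that trading two pi bonds for two sigma bonds should be strongly exothermic. It expected the quaternary centre, the trans-fused five-membered ring and the lost ketone conjugation to trim that energy release.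

The level is ωB97M-V/def2-TZVP//B3LYP-D3(BJ)/def2-SVP in the gas phase and the energies are given in electronic energy, unless something else is named; a barrier is counted from the reactant at its lowest located minimum. For the climb to the saddle point, the calculation arrives at a barrier in electronic energy above the reactant at its lowest located minimum at ωB97M-V/def2-TZVP//B3LYP-D3(BJ)/def2-SVP in the gas phase that comes to 24.0 kcal/mol. The blind forecast of 23.0 kcal/mol for the barrier in electronic energy above the reactant at its lowest located minimum at ωB97M-V/def2-TZVP//B3LYP-D3(BJ)/def2-SVP in the gas phase was 1.0 kcal/mol too low, which counts as a hit.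

The path's own end offers another starting point, and from there the calculation has a barrier in electronic energy above the minimum at the reactant end of the path at ωB97M-V/def2-TZVP//B3LYP-D3(BJ)/def2-SVP in the gas phase that comes to 21.1 kcal/mol.

The level of theory can be varied on fixed structures: on the geometries optimised at B3LYP-D3(BJ)/def2-SVP, the saddle point's and those of the minima on both sides, the barrier in electronic energy above the reactant at its lowest located minimum in the gas phase comes to 18.9 kcal/mol at B3LYP-D3(BJ)/def2-SVP, 19.4 kcal/mol at B3LYP-D3(BJ)/6-31G(d), 16.7 kcal/mol at PBE0-D3(BJ)/def2-SVP, 25.3 kcal/mol at ωB97X-D/6-311+G(d,p) and 24.0 kcal/mol at ωB97M-V/def2-TZVP. Three comparisons start from the level of the geometries. Going from B3LYP-D3(BJ)/def2-SVP to B3LYP-D3(BJ)/6-31G(d)//B3LYP-D3(BJ)/def2-SVP, in electronic energy in the gas phase, moves the barrier, counted from the reactant at its lowest located minimum, by 0.5 kcal/mol, which counts as about the same. In the second, going from B3LYP-D3(BJ)/def2-SVP to PBE0-D3(BJ)/def2-SVP//B3LYP-D3(BJ)/def2-SVP, in electronic energy in the gas phase, lowers the barrier, counted from the reactant at its lowest located minimum, by 2.2 kcal/mol. In the third, going from B3LYP-D3(BJ)/def2-SVP to ωB97X-D/6-311+G(d,p)//B3LYP-D3(BJ)/def2-SVP, in electronic energy in the gas phase, raises the barrier, counted from the reactant at its lowest located minimum, by 6.4 kcal/mol.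

The step closes with a reaction energy in electronic energy between the minima at the two ends of the path at ωB97M-V/def2-TZVP//B3LYP-D3(BJ)/def2-SVP in the gas phase that comes to -31.8 kcal/mol. The calculation also has a reaction energy in electronic energy between the minima at the two ends of the path at B3LYP-D3(BJ)/def2-SVP in the gas phase that comes to -27.1 kcal/mol. It further gives a reaction energy in electronic energy between the separate, relaxed molecules of the two sides at ωB97M-V/def2-TZVP//B3LYP-D3(BJ)/def2-SVP in the gas phase that comes to -31.6 kcal/mol. The blind forecast of -36.0 kcal/mol for the reaction energy in electronic energy between the separate, relaxed molecules of the two sides at ωB97M-V/def2-TZVP//B3LYP-D3(BJ)/def2-SVP in the gas phase was 4.4 kcal/mol too low.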